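Start with the structures: `CS(=O)(=O)[N:5]=[N+:7]=[N-:6].CO/[CH:1]=[CH:2]/C#N>>CO[C@@H:1]1[N:5](S(C)(=O)=O)[N:7]=[N:6][C@H:2]1C#N`. C1 carries the methoxy group and C2 the cyano group, and these two carbons share the double bond. N5 carries the methylsulfonyl group, N7 holds the formal positive charge, and N6, the bare end of the azide, holds the formal negative charge. Reading across the arrow, N5-C1 and N6-C2 are new bonds, while C1-C2 drops to a single bond and N5-N7 drops to a single bond. A five-membered ring closes in the product, with the methoxy group on one ring carbon and the cyano group on the other.

The step drawn here, read from left to right, is a 1,3-dipolar cycloaddition of an azide to an alkene.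

How high is the climb to the saddle point, and what exactly does that height count? Does the kind of energy move it? Does the level of theory? A barrier means nothing until its terms are named. Unless the sentence names something else, read every energy as electronic energy at ωB97M-V/def2-TZVP on geometries from B3LYP-D3(BJ)/def2-SVP in the gas phase and every barrier as measured from the separated molecules. On that footing the calculation arrives at an 18.5 kcal/mol barrier at ωB97M-V/def2-TZVP//B3LYP-D3(BJ)/def2-SVP in the gas phase, in electronic energy, above the separated molecules.

What happens once the molecules are allowed their vibrations? The step then carries a 19.2 kcal/mol barrier at ωB97M-V/def2-TZVP//B3LYP-D3(BJ)/def2-SVP in the gas phase, in electronic energy with zero-point energy, above the separated molecules. The enthalpy of activation is the difference in enthalpy between the saddle point and the starting molecules, with zero-point and thermal terms included in each. For this step it stands at an 18.8 kcal/mol barrier at ωB97M-V/def2-TZVP//B3LYP-D3(BJ)/def2-SVP in the gas phase, in enthalpy, above the separated molecules.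

Free energy asks for two further choices, the treatment of the low modes and the standard state, and each has to be named. The harmonic treatment yields a 32.2 kcal/mol barrier at ωB97M-V/def2-TZVP//B3LYP-D3(BJ)/def2-SVP in the gas phase, in free energy (harmonic, 1 atm), above the separated molecules. Treating the low modes after Grimme brings a 32.8 kcal/mol barrier at ωB97M-V/def2-TZVP//B3LYP-D3(BJ)/def2-SVP in the gas phase, in free energy (low modes after Grimme, 1 atm), above the separated molecules. What does the standard state do to each of these? The two values become a 30.3 kcal/mol barrier at ωB97M-V/def2-TZVP//B3LYP-D3(BJ)/def2-SVP in the gas phase, in free energy (harmonic, 1 M), above the separated molecules and a 30.9 kcal/mol barrier at ωB97M-V/def2-TZVP//B3LYP-D3(BJ)/def2-SVP in the gas phase, in free energy (low modes after Grimme, 1 M), above the separated molecules.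

Now the level of theory: do the same geometries give one barrier whatever energy method is applied to them? The barrier in electronic energy above the separated molecules in the gas phase, always with the saddle point and the minima on both sides as optimised at B3LYP-D3(BJ)/def2-SVP, comes to 11.6 kcal/mol at B3LYP-D3(BJ)/def2-SVP, 22.0 kcal/mol at M06-2X/def2-TZVP, 15.7 kcal/mol at PBE0-D3(BJ)/def2-TZVP and 18.5 kcal/mol at ωB97M-V/def2-TZVP. How far does each of the two remaining levels stand from the level of the geometries? With B3LYP-D3(BJ)/def2-SVP as the reference, M06-2X/def2-TZVP//B3LYP-D3(BJ)/def2-SVP gives a barrier, counted from the separated molecules, that is 10.4 kcal/mol higher, in electronic energy in the gas phase. In the same comparison, with B3LYP-D3(BJ)/def2-SVP as the reference, PBE0-D3(BJ)/def2-TZVP//B3LYP-D3(BJ)/def2-SVP gives a barrier, counted from the separated molecules, that is 4.1 kcal/mol higher, in electronic energy in the gas phase.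

Where does the step lead? The ring closure shows a -14.7 kcal/mol reaction energy at ωB97M-V/def2-TZVP//B3LYP-D3(BJ)/def2-SVP in the gas phase, in electronic energy, between the minima at the two ends of the path. The same path has a -8.7 kcal/mol reaction energy at B3LYP-D3(BJ)/def2-SVP in the gas phase, in electronic energy, between the minima at the two ends of the path.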